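`c1coc([C:5]([CH:4]=[CH2:2])=[O:6])c1.C1C[CH:1]=[CH:8]1`

What sits at the reacting atoms? In the first molecule a carbonyl carbon, C5, bears a furan ring, joined through the ring carbon next to the furan oxygen, and a vinyl group, whose inner carbon is C4 and whose terminal methylene is C2; the carbonyl oxygen is O6. The second molecule is a four-membered ring, and its two alkene carbons, C1 and C8, each bear one hydrogen and one ring methylene. The reaction as drawn is `c1coc([C:5]([CH:4]=[CH2:2])=[O:6])c1.C1C[CH:1]=[CH:8]1>>c1coc([C:5]2=[CH:4][CH2:2][C@H:8]3CC[C@H:1]3[O:6]2)c1`. The step drawn here, read from left to right, is a hetero-Diels-Alder reaction of a heterodiene with an alkene.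

Which atoms does each molecule bring to the reaction? The heterodiene `[CH2:2]=[CH:4][C:5](=[O:6])c1ccco1` brings the chain C2, C4, C5, O6, with a double bond at each end of it and a single bond in the middle. The end atoms are C2, a methylene carbon, and O6, an oxygen with no other substituent. The alkene `[CH:1]1=[CH:8]CC1` brings C1 and C8, the two carbons of its double bond.

Which bonds change? Two bonds form: C2-C8, a new carbon-carbon bond, and O6-C1, a new carbon-oxygen bond. C2-C4 drops to a single bond, C5-O6 drops to a single bond, and C8-C1 drops to a single bond. C4-C5 rises to a double bond. The transition state is endo, and its reacting atoms form a ring of six atoms.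

What is new in the product `[CH:4]1=[C:5](c2ccco2)[O:6][C@@H:1]2CC[C@@H:8]2[CH2:2]1`? It has a new six-membered ring holding one oxygen, fused through C8-C1 to the four-membered ring of the alkene. C5 still bears the furan ring, and its double bond now goes to C4. C1 bears O6, and C8 bears C2.

Counted from the separated molecules: electronic energies, gas phase, geometries from B3LYP-D3(BJ)/def2-SVP throughout. At M06-2X/def2-TZVP this step's barrier is 18.6 kcal/mol, at ωB97M-V/def2-TZVP 19.0 kcal/mol: a move by +0.4 kcal/mol. In its class, 153 steps computed alike, the same change comes to +0.4 kcal/mol in the median and to between 0.0 kcal/mol and +0.8 kcal/mol in eight of ten: this step lies inside that span. A small median move, +0.4 kcal/mol: what counts on a next step of this class computed alike is the allowance, 0.4 kcal/mol around the barrier at M06-2X/def2-TZVP with the median added: it held in eight of ten or more of these steps. For this step the sum is 19.0 kcal/mol and the barrier at ωB97M-V/def2-TZVP 19.0 kcal/mol: 0.0 kcal/mol apart, within the allowance; with nothing added the two barriers lie 0.4 kcal/mol apart; this step is itself among the 153 steps counted.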